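At the reactant end of the path two molecules lie side by side with every bond as drawn: `NC(N)[C:4]1([NH2:8])C[CH2:5]1` and `[CH2:6]=[CH2:1]`. In the amine, C4 is a member of a three-membered ring. It carries the amino nitrogen N8, which holds H8, and outside the ring it carries a carbon with two further amino groups. C5 is one of the two methylene members of that ring. The other molecule is ethene, with C1 and C6 joined by a double bond. The product is the open-chain imine `[H]/[N:8]=[C:4](\C[CH2:5][CH2:1][CH3:6])C(N)N`.

Comparing the two ends gives the list of changes. C5-C1 forms, which ties the ring methylene to one end of ethene. C6-H8 forms at the other end of ethene and turns C6 into a methyl group. N8-H8 breaks, and C5-C4 breaks, which opens the small ring. C4-N8 rises to a double bond, and C1-C6 drops to a single bond. The atoms C4, C5, C1, C6, H8 and N8 are linked in a closed loop by these six bonds, and the reacting atoms form a ring of six atoms at the transition state.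

Three questions are open. Where along the path does the transition state lie? How high is it? Do the four bonds that form and break change in a single sweep or in separate phases?

Two conventions are needed to follow the path. On the bonds, bond orders are Wiberg bond orders in the IAO basis and charges are IAO charges. On the energies, barriers are counted from the complex of the two partners; unless something else is named they are given in electronic energy, in the gas phase, at B3LYP-D3(BJ)/def2-SVP.

The place to look on the way up is the pair of contacts between the two molecules, C5-C1 and C6-H8, set against the two bonds of the amine that are to be given up. In the calculation, 24% into the stretch of the path in which the bonds change, the electronic energy at B3LYP-D3(BJ)/def2-SVP in the gas phase stands at 36.4 kcal/mol above the complex of the two partners; C6-H8 is 1.81 Å long (bond order 0.09), C5-C1 is 2.42 Å long (0.12), N8-H8 is 1.04 Å long (0.82), C5-C4 is 1.88 Å long (0.70).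

Next comes the top of the profile. According to the computed path, the transition state comes at 48% of the stretch of the path in which the bonds change. Judged by how far the bond changes have come, the transition state is central. The climb to it comes out as a barrier of 49.0 kcal/mol in electronic energy above the complex of the two partners at B3LYP-D3(BJ)/def2-SVP in the gas phase. A single-point energy on the same geometries yields a barrier of 58.7 kcal/mol in electronic energy above the complex of the two partners at ωB97M-V/def2-TZVP//B3LYP-D3(BJ)/def2-SVP in the gas phase.

How do the bonds stand relative to each other at this point? For the ring bond and the new bond to hydrogen, C5-C4 is further along than C6-H8 at the transition state. For the two bonds of the amine, at the transition state, N8-H8 is less advanced than C5-C4. For the two bonds that H8 exchanges, N8-H8 and C6-H8 are about equally far along at the transition state.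

As for the course of the whole change, along the path the bonds change in one stage.

What remains is the product end, where the thing to inspect is the chain that now runs from C4 through the other ring methylene and C5 to C1 and C6, together with the distances of H8 from N8 and of C5 from C4. In the computed path, 98% into the stretch of the path in which the bonds change, the electronic energy at B3LYP-D3(BJ)/def2-SVP in the gas phase stands at 1.5 kcal/mol above the complex of the two partners; C6-H8 is 1.10 Å long (bond order 0.90), C5-C1 is 1.82 Å long (0.95), N8-H8 is 1.86 Å long (0.05), C5-C4 is 2.30 Å long (0.04).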